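`O=C(C[C:7]1CSc2[nH]c(=O)sc2[C@@H]1c1ccc(c(OC)c1)OC(F)F)O.N#C[CH:1]=[CH2:9]`

We have one bond to make, C7-C9, and none to break, in the step we draw as `O=C(C[C:7]1CSc2[nH]c(=O)sc2[C@@H]1c1ccc(c(OC)c1)OC(F)F)O.N#C[CH:1]=[CH2:9]>>c1(sc2c(SC[C@@:7]([CH2:9][CH:1]C#N)([C@H]2c2cc(c(OC(F)F)cc2)OC)CC(=O)O)[nH]1)=O`. The step is an attack of a carbon radical on an alkene that carries an acceptor group. Let us read the two partners on the board. In the substrate, C7 is the radical carbon of a sulfur-containing ring, and it has three carbon neighbours: the methylene next to sulfur, the ring carbon that carries the aryl group with its methoxy and difluoromethoxy substituents, and the methylene of the side chain with the carboxylic acid group. In the acrylonitrile, C9 is the methylene end of the alkene and C1 carries the cyano group. On the product side, C9-C1 becomes a single bond, and the radical centre is C1, right beside the cyano group. We put our questions up. How far apart are C7 and C9 in the transition structure? How much has C9-C1 stretched there? How high is the climb? And where does the step end?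

We take the geometry now. At the saddle point we read C7-C9 measuring 2.27 Å in the transition structure, alongside C9-C1 measuring 1.36 Å in the transition structure. Beside these we set C9-C1 measuring 1.33 Å at the path's reactant end. On the other side of the board we write C7-C9 measuring 1.55 Å in the path's last minimum and C9-C1 measuring 1.49 Å at the path's product end.

Now the heights: barriers start from the complex of both partners, in gas-phase free energy (298 K and 1 atm, Grimme's treatment of low modes). OrbMol v2 (a neural network potential) yielded both energies and geometries. For the climb we arrive at a barrier that comes to 11.4 kcal/mol. For the step as a whole we have a -16.1 kcal/mol reaction energy from start to end of the path. Just one starting arrangement and conformer of the partners was followed. The potential was trained to match ωB97M-V with def2-TZVPD.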